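A: The step as drawn is `c1(O)c([N+](=O)[O-])cc([c:4]c1OC[CH:6]=[CH2:2])-c1nc(C)oc1-c1ccccc1>>c1(oc(-c2ccccc2)c(n1)-c1[c:4]2[C@H:6](COc2c(O)c([N+]([O-])=O)c1)[CH2:2])C`. C6-C4 forms, and C2-C6 becomes single. No bond breaks.

B: What surrounds the reacting atoms?

A: C4 is a ring carbon drawn as the radical centre, with no hydrogen on it. One neighbour of C4 carries the oxazole ring, and the other carries the ether oxygen of the allyl group. That oxygen is bonded to a methylene carbon, which is bonded to C6. C2 is the terminal methylene carbon of the double bond. The same benzene ring also bears a hydroxyl group and a nitro group.

B: And in the product?

A: C4 and C6 are bonded, and C2 is drawn as a methylene radical on C6.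

A: The reaction is a five-membered ring closure by an aryl radical on an allyl group.

B: How close are C6 and C4 in the transition structure, and has the double bond between C2 and C6 stretched there?

A: The transition state shows C6-C4 measuring 2.37 Å at the saddle, beside C2-C6 at 1.34 Å at the transition state.

B: What do the structures on either side have for comparison?

A: The reactant has C2-C6 at 1.32 Å at the reactant end. On the product side the calculation finds a C6-C4 distance of 1.52 Å at the product end and C2-C6 measuring 1.49 Å at the path's product end.

B: What is the barrier, and where does the step finish?

A: For the energies, counting starts at the starting minimum, in gas-phase electronic energy. Energies and structures rest on OrbMol v2 (a neural network potential). The calculation puts the climb at a barrier of 2.2 kcal/mol. The step comes with a reaction energy of -35.1 kcal/mol between the two end minima. The barrier is that of one starting conformer. The potential imitates ωB97M-V with def2-TZVPD.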